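What could a forecaster see before this step had been calculated, and what could it not see? The forecaster could see the structures and the bonds that change, and it could see no number of the calculation. The reaction as drawn is `O=C1CC[N+:6](=[CH2:5])[N-:4]1.COC(=O)[CH:3]=[CH2:7]>>COC(=O)[C@@H:3]1[N:4]2C(=O)CC[N:6]2[CH2:5][CH2:7]1`. The step drawn here, read from left to right, is a 1,3-dipolar cycloaddition of an azomethine imine to an alkene. Partner A is `[CH2:5]=[N+:6]1CCC(=O)[N-:4]1`, which bears N4, C5 and N6, and partner B is `[CH2:7]=[CH:3]C(=O)OC`, which bears C3 and C7. In partner A, C5 is doubly bonded to N6, which carries the formal positive charge, and N4, next to N6, carries the formal negative charge. N4 and N6 both belong to a five-membered ring that also holds a carbonyl group. In partner B, C3 carries the ester group and C7 is the methylene end of the alkene. Two bonds form, C5-C7 and N4-C3, while C5-N6 drops to a single bond and C7-C3 drops to a single bond. The drawn product holds two five-membered rings that share one nitrogen-nitrogen bond.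

What has to be known beyond the drawing? Three things: how long the forming bonds are at the saddle point, where that saddle point stands on the path, and how high it lies.

The forecaster reasoned that the ester group on C3 would pull electron density away from C7. It mistook C5 for the nucleophilic end of the dipole, which in an azomethine imine is the terminal nitrogen, N4. It expected C5 to reach for C7 first and the new bond to be advanced at the transition state. It thought N4-C3 would stay appreciably longer because, by the same mistake, it took the nitrogen for the less nucleophilic end. The forecaster concluded that a transition state with one bond advanced and the other still long would be central. The forecaster judged this dipole to be reactive toward the alkene, with a small orbital gap. It reasoned that such a gap would keep the barrier above the complex of the two partners low.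

Now the test, item by item. How many stages does the path have? The path runs in one stage. The transition state studied here is exo, with the ester carbonyl group s-cis to the reacting alkene. How close are the two carbons of the bond on the methylene end at that point? The optimised structure has C5-C7 at 2.06 Å at the transition state, set beside C5-C7 at 1.54 Å at the product end of the path. The blind forecast of 2.20 Å for C5-C7 at the transition state proved 0.14 Å too long, which counts as a hit. For the second forming bond the saddle point has N4-C3 at 2.38 Å, set beside N4-C3 at 1.45 Å at the product end of the path. On the nitrogen end, the blind forecast of 2.50 Å for N4-C3 at the transition state proved 0.12 Å too long, which counts as a hit.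

A distance by itself leaves a question open: how much bond is present there? Here by bond order is meant the Wiberg bond order in the IAO basis, by charge the IAO charge, at B3LYP-D3(BJ)/def2-SVP. The forming bonds appear as C5-C7 with a bond order of 0.46 at the transition state and N4-C3 with a bond order of 0.24. The bonds drawn double in the reactants show C5-N6 with a bond order of 1.33 and C7-C3 with a bond order of 1.49. C5-C7 has covered 46% of the way to its product bond order, and N4-C3 has covered 24% of the way to its product bond order. On average the two forming bonds stand at 35% of their change in bond order. The balance between the two comes to a synchronicity of 0.69 at the transition state. The blind forecast that the transition state would be central does not hold: the saddle point is early.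

How much charge has passed between the partners by then? Partner A has given up 0.06 e of charge at the transition state, and partner B has taken up 0.06 e of charge at the transition state. Which pair of frontier orbitals stands closer in energy? The gap from the HOMO of partner B to the LUMO of partner A at B3LYP-D3(BJ)/def2-SVP, 5.9 eV, is larger than the gap from the HOMO of partner A to the LUMO of partner B at B3LYP-D3(BJ)/def2-SVP, 4.8 eV.

The energy remains to be asked about. Here the level is ωB97M-V/def2-TZVP//B3LYP-D3(BJ)/def2-SVP in the gas phase, the energies are given in electronic energy and a barrier is counted from the complex of the two partners, unless something else is named. Across the step the calculation gives a reaction energy of -33.9 kcal/mol in electronic energy between the minima at the two ends of the path at ωB97M-V/def2-TZVP//B3LYP-D3(BJ)/def2-SVP in the gas phase. And the climb to the saddle point? It comes out as a 13.7 kcal/mol barrier in electronic energy above the complex of the two partners at ωB97M-V/def2-TZVP//B3LYP-D3(BJ)/def2-SVP in the gas phase. The blind forecast of 11.0 kcal/mol for the barrier in electronic energy above the complex of the two partners at ωB97M-V/def2-TZVP//B3LYP-D3(BJ)/def2-SVP in the gas phase proved 2.7 kcal/mol too low.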